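The forecaster could see the structures, the bonds that change, the level and the medium; it could see no number of the calculation. The step as drawn is `O[CH:4]=[O:3].CO[C:2](C)([CH3:5])[CH3:8]>>CO[C:2](C)=[CH2:8].O[CH:4]([OH:3])[CH3:5]`. Partner A is `CO[C:2](C)([CH3:5])[CH3:8]`, which bears C2, C5, H8 and C8, and partner B is `[O:3]=[CH:4]O`, which bears O3 and C4.

What must happen can be read off the drawing. C4-C5 and O3-H8 form. C5-C2 and H8-C8 break. C2-C8 rises to a double bond, and C4-O3 drops to a single bond. A methyl group moves from the ether carbon C2 to the formyl carbon C4, and H8 moves from C8 to O3.

How high should such a step be? The forecaster pictured a group transfer through a ring of six atoms: C4, O3, H8, C8, C2 and C5. It judged the passage of a saturated carbon between two carbon centres to be costly in itself. It argued that C5 would have to sit five-coordinate between C2 and C4, and it reasoned that both partial bonds would be long and weak. The ring was thought to deny C5 a collinear approach. In the forecaster's view neither the methoxy group on C2 nor the hydroxyl group on C4 would offset that cost. The barrier was expected to lie in the range of homolysis-like transition states.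

What should the transition state look like? The forecaster expected the migrating methyl group to stand near the midpoint between C2 and C4. The hydrogen transfer was thought to be easier and coupled to the methyl transfer, and it should lie partway along. The forecaster concluded that the transition state would sit centrally between reactant and product.

Now the height of the step. The level is ωB97M-V/def2-TZVP//B3LYP-D3(BJ)/def2-SVP in the gas phase and the energies are given in electronic energy, unless something else is named; a barrier is counted from the complex of the two partners. The overall balance of the step comes to a 15.6 kcal/mol reaction energy in electronic energy between the minima at the two ends of the path at ωB97M-V/def2-TZVP//B3LYP-D3(BJ)/def2-SVP in the gas phase. Then the cost of bending the partners. The 90.5 kcal/mol of electronic energy to distort partner A, the 16.8 kcal/mol of electronic energy to distort partner B and the electronic interaction energy of -23.1 kcal/mol between them add up to the barrier of 84.2 kcal/mol in electronic energy above the separated molecules at B3LYP-D3(BJ)/def2-SVP in the gas phase. The climb for the step as a whole comes out as a barrier of 97.3 kcal/mol in electronic energy above the complex of the two partners at ωB97M-V/def2-TZVP//B3LYP-D3(BJ)/def2-SVP in the gas phase. The blind forecast of 68.0 kcal/mol for the barrier in electronic energy above the complex of the two partners at ωB97M-V/def2-TZVP//B3LYP-D3(BJ)/def2-SVP in the gas phase was 29.3 kcal/mol too low.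

Where do the atoms stand on the way? Two lengths frame the new carbon-carbon bond: C4-C5 at 1.52 Å at the product end of the path and C4-C5 at 2.10 Å at the transition state. The forecast of 2.15 Å for C4-C5 was 0.05 Å too long, which counts as a hit. Two others frame the bond from O3 to the moving hydrogen: O3-H8 at 0.98 Å at the product end of the path and O3-H8 at 1.63 Å at the transition state. The forecast of 1.30 Å for O3-H8 was 0.33 Å too short.

And the two bonds that break? The carbon-carbon one shows C5-C2 at 1.54 Å at the reactant end of the path and C5-C2 at 2.63 Å at the transition state. The migrating methyl group, forecast to stand near the midpoint, thus lies past it, closer to C4 than to C2. The carbon-hydrogen one shows H8-C8 at 1.10 Å at the reactant end of the path and H8-C8 at 1.15 Å at the transition state.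

Which way does charge go between the partners? Charges are IAO charges and bond orders are Wiberg bond orders in the IAO basis, at B3LYP-D3(BJ)/def2-SVP. The orbitals come first. The gap from the HOMO of partner B to the LUMO of partner A at B3LYP-D3(BJ)/def2-SVP, 9.3 eV, is larger than the gap from the HOMO of partner A to the LUMO of partner B at B3LYP-D3(BJ)/def2-SVP, 6.7 eV. In the calculation, partner A has given up 0.25 e of charge at the transition state, and partner B has taken up 0.25 e of charge at the transition state.

How many stages does the path have? The path runs in one stage.

How far has each bond come at the saddle point? Among the forming bonds, the bond order of O3-H8 at the transition state, 0.15, is smaller than that of C4-C5, 0.47. Among the breaking bonds, the bond order of C5-C2 at the transition state, 0.28, is smaller than that of H8-C8, 0.76. On the scale of each bond's own change, C4-C5 stands at 47% of its change in bond order at the transition state, and O3-H8 stands at 17% of its change in bond order. For the breaking pair, C5-C2 stands at 72% of its change in bond order, and H8-C8 stands at 21% of its change in bond order. On average the four forming and breaking bonds stand at 39% of their change in bond order. The blind forecast that the transition state would be central does not hold: this is an early transition state.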